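`C[c:8]1[n:1][n:5][n:3](-c2ccc(-c3cccc(Cl)c3)cc2)[n:9]1`

A: Start with the drawing. Each member is built on a five-membered ring of four nitrogens and one carbon. That carbon, C8, bears a methyl group and sits between N1 and N9, while N3 sits between N5 and N9 and bears an aryl ring.

B: And what happens to that ring?

A: The reaction is `C[c:8]1[n:1][n:5][n:3](-c2ccc(-c3cccc(Cl)c3)cc2)[n:9]1>>C[C:8]#[N+:9][N-:3]c1ccc(-c2cccc(Cl)c2)cc1.[N:1]#[N:5]`. C8-N1 and N3-N5 break, and N1 and N5 leave as dinitrogen. The other product keeps the chain of C8, N9 and N3, drawn with a formal positive charge on N9 and a formal negative charge on N3.

B: Where is the one change?

A: It stands on the aryl ring, para to N3. That position is neither a reacting atom nor next to one. One member has the 3-chlorophenyl group there, and the other has the trifluoroacetyl group.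

B: What would one expect from the structures alone?

A: The forecaster reasoned that negative charge would build on N3 as N3-N5 stretched. It expected the trifluoroacetyl group to drain that charge from N3 at the transition state. The distant chlorine should act only weakly on N3. The forecaster concluded that the trifluoroacetyl member would have the lower barrier. It also judged how wide the gap between the two barriers should be. Barriers are counted from the minimum at the reactant end of the path; unless something else is named they are given in electronic energy, in the gas phase, at ωB97M-V/def2-TZVP//B3LYP-D3(BJ)/def2-SVP. On the direction: the blind forecast that the trifluoroacetyl member would have the lower barrier holds: the barrier in electronic energy above the minimum at the reactant end of the path at ωB97M-V/def2-TZVP//B3LYP-D3(BJ)/def2-SVP in the gas phase for the 3-chlorophenyl member, 46.5 kcal/mol, is higher than that for the trifluoroacetyl member, 44.1 kcal/mol. The blind forecast of 1.5 kcal/mol for the gap by which the trifluoroacetyl member would lie below the other, both barriers taken in electronic energy above the minimum at the reactant end of the path at ωB97M-V/def2-TZVP//B3LYP-D3(BJ)/def2-SVP in the gas phase, came out 0.9 kcal/mol too small, which counts as a hit.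

B: Put the two members side by side for me.

A: The barrier in electronic energy above the minimum at the reactant end of the path at ωB97M-V/def2-TZVP//B3LYP-D3(BJ)/def2-SVP in the gas phase of the trifluoroacetyl member lies 2.4 kcal/mol below that of the 3-chlorophenyl member.

B: Then the transition states. The change sits behind N3, so which bond do you take up?

A: N3-N5 is the bond on the aryl side, and C8-N1 is the next one to ask about. The bond orders are of Wiberg's kind, in the IAO basis, at B3LYP-D3(BJ)/def2-SVP. The two members are about the same in the mean share of their change in bond order that the two breaking bonds have made, the share of its change in bond order that C8-N1 has made, the share of its change in bond order that N3-N5 has made and the synchronicity, all at the transition state.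

B: Where on the path does each saddle point lie?

A: The transition state is late in both members.

B: And where does each path end?

A: The reaction energy in electronic energy between the minima at the two ends of the path at ωB97M-V/def2-TZVP//B3LYP-D3(BJ)/def2-SVP in the gas phase for the 3-chlorophenyl member, 19.9 kcal/mol, is higher than that for the trifluoroacetyl member, 16.3 kcal/mol.

B: What do the barriers look like at the level of the geometries?

A: The 3-chlorophenyl member has a barrier for the 3-chlorophenyl member of 38.7 kcal/mol in electronic energy above the minimum at the reactant end of the path at B3LYP-D3(BJ)/def2-SVP in the gas phase. The trifluoroacetyl member has a barrier for the trifluoroacetyl member of 36.2 kcal/mol in electronic energy above the minimum at the reactant end of the path at B3LYP-D3(BJ)/def2-SVP in the gas phase.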